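`C=[CH:3][CH:7](C)[C:6](C)=[O:5].N[OH:4]`

Making C6-C3, C7-O4 and O5-H4 and breaking C7-C3 and H4-O4 are what `C=[CH:3][CH:7](C)[C:6](C)=[O:5].N[OH:4]>>C=[CH:3][C:6](C)([OH:5])[CH:7](C)[O:4]N` requires. In this step, as in every member of its class, a carbon-carbon bond forms, a carbon-oxygen bond forms, a hydrogen-oxygen bond forms, a carbon-carbon bond breaks, a hydrogen-oxygen bond breaks and a carbon-oxygen double bond becomes a single bond; the members are steps that start from two molecules, all from a public data set and recomputed here. Of a structure only the changing bonds, and which of them have an atom in common, decide on membership; 10 non-hydrogen atoms is the largest member's size. The ketone `C=[CH:3][CH:7](C)[C:6](C)=[O:5]` has its carbonyl carbon C6 double-bonded to O5 and bearing a methyl group; the neighbouring carbon C7 carries a hydrogen, a further methyl group and a vinyl group, joined through its inner carbon C3, whose outer end is an unsubstituted methylene. The other reactant, `N[OH:4]`, is hydroxylamine, in which O4 bears H4 and an amino group. Both molecules are neutral as drawn. H4 moves from O4 to O5, and C6-O5 drops to a single bond. C3 parts from C7 and attaches to C6, and O4 attaches to C7. At the saddle point the reacting atoms C3, C7, O4, H4, O5 and C6 form a ring of six atoms. New in the product `C=[CH:3][C:6](C)([OH:5])[CH:7](C)[O:4]N` are a tertiary alcohol at C6, which now bears the vinyl group, and an aminooxy group on C7, attached through O4. Counted from the separated molecules: electronic energies, gas phase, geometries from B3LYP-D3(BJ)/def2-SVP throughout. Between M06-2X/def2-TZVP and ωB97M-V/def2-TZVP this step's barrier moves by +0.6 kcal/mol: from 62.1 kcal/mol to 62.7 kcal/mol. That move has a median of -0.2 kcal/mol in its class (33 steps computed alike) and runs from -0.8 kcal/mol to +0.6 kcal/mol in eight of ten: this step lies at the upper edge of that span. The class's median move is small, -0.2 kcal/mol, so it is the allowance that counts; what carries over to a next step computed alike is the barrier at M06-2X/def2-TZVP plus the class's median, with an allowance of 0.8 kcal/mol, as an estimate of the barrier at ωB97M-V/def2-TZVP: the sum lay that near in eight of ten or more of the steps counted. Left as it stands, this step's 62.1 kcal/mol at M06-2X/def2-TZVP lies 0.6 kcal/mol from its barrier at ωB97M-V/def2-TZVP; once the median is added the distance is 0.8 kcal/mol (the sum: 61.9 kcal/mol): within the allowance; on this step the median added makes the miss larger, not smaller. This step belongs to the 33 steps counted.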